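`C[C:6](C)=[O+:8][O-:9].CC(C)(C)C[NH2:5]`

The bonds to be made are C6-N5 and O9-H5, and the bond to be broken is N5-H5, in `C[C:6](C)=[O+:8][O-:9].CC(C)(C)C[NH2:5]>>CC(C)(C)C[NH:5][C:6](C)(C)[O:8][OH:9]`. The step drawn here, read from left to right, is an addition of an N-H bond across a carbonyl oxide. The left side holds two separate molecules. One is the carbonyl oxide of acetone, `C[C:6](C)=[O+:8][O-:9]`, with the atoms C6, O8 and O9 in a row: C6 is double-bonded to O8, O8 carries a formal plus charge, and the terminal O9 carries a formal minus charge. Two methyl groups sit on C6, the carbon that takes up the nitrogen. The other molecule is neopentylamine, `CC(C)(C)C[NH2:5]`, a primary amine whose N5 carries the neopentyl group and two hydrogens, one of them H5. The right side holds a single molecule, `CC(C)(C)C[NH:5][C:6](C)(C)[O:8][OH:9]`. In it the new bond C6-N5 joins the two halves, and N5 is the nitrogen of a secondary amine. C6-O8 drops to a single bond, which leaves C6 a saturated carbon holding both nitrogen and oxygen. The former H5 now stands on O9 through the new bond O9-H5, and this makes the oxygen end a hydroperoxide group. Neither formal charge of the left side appears on the right side, where every atom is drawn neutral. A single level serves throughout, B3LYP-D3(BJ)/def2-SVP in the gas phase, for geometries and harmonic frequencies too; the two reaction energies told here are taken between the separate, relaxed molecules of the two sides, as the product side's energy less the reactant side's; throughout this class two molecules become one; the free energies refer to 298.15 K and to ideal gases at 1 atm each; by the entropy term is meant minus the temperature times the step's change of entropy: plus where entropy falls, minus where it rises. This step's reaction energy: -42.4 kcal/mol in electronic energy, -27.6 kcal/mol in free energy; the correction is +14.8 kcal/mol. The entropy term alone comes to +12.1 kcal/mol: the product is one molecule where two moved and turned freely, and that motion is now vibration; the rest of the correction, +2.7 kcal/mol, is zero-point energy and thermal enthalpy. Class aside, over 30,148 computed steps in which two molecules become one, none larger than 28 non-hydrogen atoms, the correction has a median of +18.1 kcal/mol, and four in five lie between +16.0 kcal/mol and +19.8 kcal/mol; so the rule by the count of molecules reads, for a step of no known class: its electronic reaction energy plus 18.1 kcal/mol, with 2.1 kcal/mol as the margin. That margin comes from the classes counted, most of them cycloadditions, and does not hold for every class: many steps that join two molecules add only about 15 kcal/mol. In this one class 41 steps are counted: median correction +15.8 kcal/mol, four fifths of them between +13.9 kcal/mol and +17.2 kcal/mol; this step's own correction lies inside that range. To estimate the reaction energy in free energy of a further step of this class, add 15.8 kcal/mol to its electronic reaction energy and allow a margin of 1.9 kcal/mol, and at least four in five of the counted corrections lie that near the median; what the margin covers is the correction's spread, not the error of a reaction energy. This step by the count of molecules: -24.3 kcal/mol, against -27.6 kcal/mol from the calculation, a gap of 3.3 kcal/mol, outside the count's margin of 2.1 kcal/mol. With the class's median instead, -42.4 kcal/mol plus 15.8 kcal/mol makes -26.6 kcal/mol, 1.0 kcal/mol away from the computed -27.6 kcal/mol, inside the class's margin of 1.9 kcal/mol; of the two the class's rule lands nearer.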